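The step as drawn is `[CH:6]#[N+:5][O-:7].CC/[CH:8]=[CH:4]/C=O>>CC[C@@H:8]1[CH:6]=[N:5][O:7][C@H:4]1C=O`. The step drawn here, read from left to right, is a 1,3-dipolar cycloaddition of a nitrile oxide to an alkene. Two bonds have to be made, C6-C8 and O7-C4, and the drawing shows none that breaks outright. One reactant is the unsubstituted nitrile oxide, in which C6 carries one hydrogen and a triple bond to N5, N5 bears the formal positive charge and O7 the formal negative charge. The other is an open-chain unsaturated aldehyde, with C8-C4 drawn as a trans double bond: C8 carries an ethyl group and one hydrogen, C4 a formyl group and one hydrogen. C6-N5 drops to a double bond, and C8-C4 drops to a single bond. The product is a neutral five-membered ring of C8, C6, N5, O7 and C4, in which C8 and C4 are stereocentres, each with its configuration drawn. Every structure stays as optimised in the gas phase; a solvent model changes the energy alone; every barrier here is an electronic energy at B3LYP-D3(BJ)/def2-SVP; the zero of every barrier is the separated molecules. In the gas phase this step's barrier is 9.3 kcal/mol; in a conductor-like polarizable continuum model of toluene it is 10.3 kcal/mol; that makes a shift of +1.0 kcal/mol. Taking the 1,540 counted steps of the class together, the shifts centre on a median of +0.9 kcal/mol, with eight of ten inside +0.5 kcal/mol to +1.5 kcal/mol; this step, itself counted, lies within that span. When a further step of the class is taken up, the class's rule gives that step's barrier in the conductor-like model of toluene as the one in the gas phase plus 0.9 kcal/mol, in most cases within 0.6 kcal/mol, the farthest that the span runs from its median; the margin is as wide as the shift scatters in the class and says nothing of a model's accuracy; at 0.6 kcal/mol the margin is over half of the median's 0.9 kcal/mol: the rule says which way the barrier shifts rather than how far. Worked through for this step, 9.3 kcal/mol plus 0.9 kcal/mol equals 10.2 kcal/mol, while the conductor-like model of toluene gives 10.3 kcal/mol, so that 0.1 kcal/mol lies between the two, inside the margin; had nothing been added, 1.0 kcal/mol would lie between the two.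

How often such an estimate holds was counted on some computed cases of the class; for further cases it may hold less often.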